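One group is all that changes between the two molecules in front of you: `C/C(OC(C)C)=C1\CC(=O)O1` carries an isopropoxy group where `CCC/C(C)=C1/CC(=O)O1` carries a propyl group. Each molecule holds a four-membered ring, with a carbon outside the ring joined to it by a double bond, and that outer carbon bears a methyl group plus the group we have varied. In the one case the atom attached to the outer carbon is an oxygen, in the other a carbon. Take the isopropoxy case as drawn, with the reacting atoms labelled: `C/C(OC(C)C)=[C:1]1\[CH2:2][C:7](=O)[O:3]1>>CC(OC(C)C)=[C:1]=[CH2:2].O=[C:7]=[O:3]`. What can you read off this? Two bonds break, C2-C7 and O3-C1. The ring falls apart into carbon dioxide and an allene, C2-C1 rises to a double bond, and C7-O3 rises to a double bond. And where does the varied group sit? On no atom that loses a ring bond, but directly next to one: its carbon is attached to C1, the ring atom at which O3-C1 breaks.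

Two questions stand open. What does swapping the group do to the barrier? And what looks different at the transition state?

Take the energy now. What follows is electronic energy at ωB97M-V/def2-TZVP on geometries from B3LYP-D3(BJ)/def2-SVP in the gas phase, with each barrier counted from the reactant at its lowest located minimum, wherever nothing else is named. Across the pair, going from the isopropoxy member to the propyl member lowers the barrier in electronic energy above the reactant at its lowest located minimum at ωB97M-V/def2-TZVP//B3LYP-D3(BJ)/def2-SVP in the gas phase by 3.4 kcal/mol, from 51.9 kcal/mol to 48.5 kcal/mol. You can set a second pair of numbers beside it: the barrier in electronic energy above the reactant at its lowest located minimum at B3LYP-D3(BJ)/def2-SVP in the gas phase for the isopropoxy member, 47.0 kcal/mol, is higher than that for the propyl member, 44.4 kcal/mol.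

Now walk through each transition state and decide for yourself what you make of them. By bond order is meant the Wiberg bond order in the IAO basis, by charge the IAO charge, at B3LYP-D3(BJ)/def2-SVP. Begin with O3-C1, the breaking bond at the atom beside the varied group. How long has it become? The optimised structures show an O3-C1 distance of 2.22 Å at the transition state of the isopropoxy member and an O3-C1 distance of 2.19 Å at the transition state of the propyl member. What about the other breaking bond, and the atoms around it? The two members are about the same in the C2-C7 distance, the charge on C2, the charge on C7 and the charge on O3, all at the transition state. Take that as the finding itself. Which bond has come further in each member? At the transition state of the isopropoxy member, C2-C7 is less advanced than O3-C1, and at the transition state of the propyl member, C2-C7 is less advanced than O3-C1. And where on the path does the saddle point stand? The transition state is late in both members. Where does the step end? The reaction energy in electronic energy between the separate, relaxed molecules of the two sides at ωB97M-V/def2-TZVP//B3LYP-D3(BJ)/def2-SVP in the gas phase for the propyl member, 2.0 kcal/mol, is higher than that for the isopropoxy member, -0.3 kcal/mol.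

That leaves one atom to look at: C1 itself, the ring atom bonded to the carbon that bears the varied group. The charge on C1 at the transition state of the isopropoxy member, 0.10 e, is more negative than that at the transition state of the propyl member, 0.21 e. Does the charge on C1 at the transition state go along with the barrier here?

In this pair the lower barrier in electronic energy above the reactant at its lowest located minimum at ωB97M-V/def2-TZVP//B3LYP-D3(BJ)/def2-SVP in the gas phase goes with the more positive charge on C1 at the transition state.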